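I start with what is drawn. The step as drawn is `CO[c:6]1[cH:4][cH:3]o[cH:7]1.C/[N:5]=[CH:2]/C1CC1>>CO[C:6]1=[CH:4][C@@H:3]2O[C@H:7]1[N:5](C)[C@H:2]2C1CC1`. The five-membered ring holds one oxygen, and that oxygen links C3 and C7. C6 carries the methoxy group and is bonded to C7 and C4. C3, C4 and C7 each carry one hydrogen. So the two ring carbons that take up new bonds, C3 and C7, both stand on the ring oxygen, and C7 is also the neighbour of the methoxy carbon. In the second molecule, N5 carries a methyl group, C2 carries a cyclopropyl group and one hydrogen, and C2 and N5 share a double bond.

As drawn, from left to right, this step is a hetero-Diels-Alder reaction of a diene with a heterodienophile.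

Now I pair the ends. C3 meets C2, and C7 meets N5. C3-C2 forms. C7-N5 forms. That makes two new bonds. C2-N5 drops to a single bond. C3-C4 and C6-C7 drop to single bonds as well. C4-C6 rises to a double bond. The methoxy group therefore stands on a carbon of that double bond. The ring oxygen stays bonded to C3 and C7, and in the product it bridges them.

I fix the geometry next. The saddle point and the minima on both sides were optimised at B3LYP-D3(BJ)/def2-SVP. At the saddle point the reacting atoms form a ring of six atoms, and the shape is exo. Every other level is a single point on those geometries.

Now the open questions. How high is the saddle point? How much does that height differ from level to level? And where do the products lie against the separated molecules? I take them one level at a time.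

Energies are given in electronic energy at B3LYP-D3(BJ)/def2-SVP in the gas phase and a barrier is counted from the separated molecules, unless something else is named. The calculation opens with a barrier of 24.8 kcal/mol at B3LYP-D3(BJ)/def2-SVP in the gas phase, in electronic energy, above the separated molecules. The step as a whole has a -4.8 kcal/mol reaction energy at B3LYP-D3(BJ)/def2-SVP in the gas phase, in electronic energy, between the separate, relaxed molecules of the two sides.

Three further levels remain. For each I note the barrier, then the reaction energy, then the shift.

I take PBE0-D3(BJ)/def2-TZVP next. I write down a barrier of 24.7 kcal/mol at PBE0-D3(BJ)/def2-TZVP//B3LYP-D3(BJ)/def2-SVP in the gas phase, in electronic energy, above the separated molecules. Beside it stands a -8.4 kcal/mol reaction energy at PBE0-D3(BJ)/def2-TZVP//B3LYP-D3(BJ)/def2-SVP in the gas phase, in electronic energy, between the separate, relaxed molecules of the two sides. Going from B3LYP-D3(BJ)/def2-SVP to PBE0-D3(BJ)/def2-TZVP//B3LYP-D3(BJ)/def2-SVP, in electronic energy in the gas phase, moves the barrier, counted from the separated molecules, by 0.1 kcal/mol: the two values count as about the same.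

I turn to ωB97M-V/def2-TZVP. I note a barrier of 27.6 kcal/mol at ωB97M-V/def2-TZVP//B3LYP-D3(BJ)/def2-SVP in the gas phase, in electronic energy, above the separated molecules. The step as a whole carries a -8.0 kcal/mol reaction energy at ωB97M-V/def2-TZVP//B3LYP-D3(BJ)/def2-SVP in the gas phase, in electronic energy, between the separate, relaxed molecules of the two sides. Going from B3LYP-D3(BJ)/def2-SVP to ωB97M-V/def2-TZVP//B3LYP-D3(BJ)/def2-SVP, in electronic energy in the gas phase, raises the barrier, counted from the separated molecules, by 2.8 kcal/mol.

That leaves ωB97X-D/6-311+G(d,p). I write down a barrier of 28.3 kcal/mol at ωB97X-D/6-311+G(d,p)//B3LYP-D3(BJ)/def2-SVP in the gas phase, in electronic energy, above the separated molecules. With it comes a -7.5 kcal/mol reaction energy at ωB97X-D/6-311+G(d,p)//B3LYP-D3(BJ)/def2-SVP in the gas phase, in electronic energy, between the separate, relaxed molecules of the two sides. Going from B3LYP-D3(BJ)/def2-SVP to ωB97X-D/6-311+G(d,p)//B3LYP-D3(BJ)/def2-SVP, in electronic energy in the gas phase, raises the barrier, counted from the separated molecules, by 3.5 kcal/mol.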